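`C/[CH:5]=[CH:7]/[CH:8]=[CH:3]/Cl.FC(F)(F)[CH:1]=[O:9]>>C[C@H:5]1[CH:7]=[CH:8][C@@H:3](Cl)[O:9][C@@H:1]1C(F)(F)F`

On the reactant side stand two molecules. One is a conjugated diene with a methyl group at one end and a chlorine atom at the other. Its partner is an aldehyde whose carbonyl carbon carries a trifluoromethyl group. The product is a six-membered ring holding one oxygen atom and one double bond. Two bonds form, C5-C1 and C3-O9, and none breaks.

For the diene and the aldehyde, the reactant end of the path is one complex in which the two partners lie side by side.

In the order reactant end of the path, transition state, product end, the bonds that change have these Wiberg orders (IAO basis, at B3LYP-D3(BJ)/def2-SVP): C5-C1 0.02, 0.45, 0.98; C3-O9 0.01, 0.32, 1.03; C7-C8 1.11, 1.44, 1.89; C5-C7 1.81, 1.37, 1.01; C8-C3 1.81, 1.41, 1.03; C1-O9 1.96, 1.45, 0.94.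

C5 is the diene carbon that bears the methyl group, and C1 is the carbonyl carbon next to the trifluoromethyl group. C3 is the diene carbon that bears chlorine, and O9 is the carbonyl oxygen. According to the calculation, at the transition state C5-C1, which forms, has gone through 45% of its change in bond order, the most among the bonds that form or break, and C3-O9, which forms, through 30%, the least.

The transition state has a single imaginary frequency of 459i cm-1; of the stretching of the two forming bonds in that mode C5-C1 makes up the largest share, 57%.

In e, and once more in the order reactant end of the path, transition state, product end, the labelled atoms bear these IAO charges, at B3LYP-D3(BJ)/def2-SVP: C5 -0.13, -0.14, -0.12; C7 -0.14, -0.08, -0.12; C8 -0.15, -0.17, -0.16; C3 -0.13, -0.01, 0.12; C1 0.21, 0.09, 0.05; O9 -0.32, -0.43, -0.35.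

C1 and O9 are the two atoms of the carbonyl group of the aldehyde. In the computed charges, the two largest shifts toward negative charge among the labelled atoms on the way to the transition state are C1's and O9's: 0.12 e and 0.11 e.

C3 has chlorine on one side and the diene carbon C8 on the other. By the same charges, on the way to the transition state C3 has become more positive by 0.12 e: the largest such shift among the labelled atoms.

The Wiberg orders of an atom's own changing bonds, summed at the reactant end of the path, then at the transition state, then at the product end: C1 (C5-C1 and C1-O9): 1.98, 1.90, 1.92, with less than 0.10 between the three; O9 (C3-O9 and C1-O9): 1.97, 1.77, 1.97, with its lowest value at the transition state; C3 (C3-O9 and C8-C3): 1.82, 1.73, 2.06, with a value at the transition state that is neither its lowest nor its highest by as much as 0.10.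

The transition state is exo, and its reacting atoms make a ring of six atoms, five carbon atoms and the oxygen O9. For this ring closure the calculation gives a 19.6 kcal/mol barrier in electronic energy above the separated molecules at ωB97M-V/def2-TZVP//B3LYP-D3(BJ)/def2-SVP in the gas phase.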